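`C[S@@:4]([CH2:5][CH3:1])=[N:8]S(=O)(=O)c1cccc(Cl)c1`

A: S4 carries three groups: a methyl group, the ethyl chain through C5, and N8. C1 is the far carbon of that ethyl chain and bears H1. N8 carries a sulfonyl group, and that sulfonyl group sits on a chlorinated benzene ring. The step as drawn: `C[S@@:4]([CH2:5][CH3:1])=[N:8]S(=O)(=O)c1cccc(Cl)c1>>[CH2:1]=[CH2:5].C[S:4][NH:8]S(=O)(=O)c1cccc(Cl)c1`.

B: What has to change between the two sides?

A: H1-N8 forms, while H1-C1 and C5-S4 break, C1-C5 rises to a double bond, and S4-N8 drops to a single bond. S4 ends up with the methyl group and N8 only. C1 and C5 leave as `C=C`, and the sulfur side is `CSNS(=O)(=O)c1cccc(Cl)c1`.

B: Give it a name.

A: The step drawn here, read from left to right, is a syn elimination of a sulfilimine over five centres, the nitrogen taking the beta hydrogen, giving an alkene and a sulfenamide.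

B: What would one expect from the structures alone, with no calculation?

A: The forecaster expected one stage with a single saddle point, since unassisted heterolysis of the carbon-sulfur bond would be far more costly.

B: And the sulfonyl group on N8?

A: The forecaster reasoned that it would delocalize the nitrogen lone pair and make N8 a weaker internal base. That should raise the barrier somewhat. It expected the hydrogen transfer to be the more demanding event, so H1-N8 should change ahead of C5-S4.

B: How high, and how far along the way?

A: The forecaster judged that an ethyl group with no stabilizing substituent should keep the barrier from being low. It expected a transition state roughly midway between reactant and product.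

B: Then to the numbers. What conventions do they carry?

A: What follows is electronic energy at B3LYP-D3(BJ)/def2-SVP in the gas phase wherever nothing else is named, with each barrier counted from the minimum at the reactant end of the path. Bond orders are Wiberg bond orders in the IAO basis.

B: Take H1 and C5-S4 near the reactant end. Where do they stand?

A: 3% into the stretch of the path in which the bonds change, the electronic energy at B3LYP-D3(BJ)/def2-SVP in the gas phase stands at 9.6 kcal/mol above the minimum at the reactant end of the path; H1-N8 is 2.02 Å long (bond order 0.05), H1-C1 is 1.10 Å long (0.90), C5-S4 is 1.90 Å long (0.87).

B: Where does the transition state lie?

A: The transition state lies at 58% of the stretch of the path in which the bonds change. For H1 and C5-S4 there, 58% into the stretch of the path in which the bonds change, the electronic energy at B3LYP-D3(BJ)/def2-SVP in the gas phase stands at 22.2 kcal/mol above the minimum at the reactant end of the path; H1-N8 is 1.43 Å long (bond order 0.35), H1-C1 is 1.28 Å long (0.54), C5-S4 is 2.41 Å long (0.45). Its place on the way: the blind forecast that the transition state would be central holds: the three forming and breaking bonds have made 45% of their change in bond order at the transition state, on average: by that measure (under 40% early, over 60% late) it is central; where it lies on the way, in per cent of the stretch, is another measure.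

B: Do the bonds change together or one after the other?

A: Along the path H1-C1 and H1-N8 change together. H1-N8 is half changed at 60% of the stretch of the path in which the bonds change, and C5-S4 is half changed at 57% of that stretch. The blind forecast that H1-N8 would change before C5-S4 along the path stays open: the calculation does not settle it.

B: How many stages does the path have?

A: The forecast that the path would run in one stage holds: the path has a single stage.

B: How high is the climb?

A: The calculation gives a barrier of 34.4 kcal/mol in electronic energy above the minimum at the reactant end of the path at ωB97M-V/def2-TZVP//B3LYP-D3(BJ)/def2-SVP in the gas phase. Beside it stands a barrier of 22.2 kcal/mol in electronic energy above the minimum at the reactant end of the path at B3LYP-D3(BJ)/def2-SVP in the gas phase. The blind forecast of 27.0 kcal/mol for the barrier in electronic energy above the minimum at the reactant end of the path at B3LYP-D3(BJ)/def2-SVP in the gas phase was 4.8 kcal/mol too high.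

B: How far does the saddle point stand from the product end?

A: At 58% of the stretch of the path in which the bonds change the path is not yet at its end: the energy there lies 28.0 kcal/mol above the minimum at the product end of the path. The step as a whole comes with a -5.8 kcal/mol reaction energy in electronic energy between the minima at the two ends of the path at B3LYP-D3(BJ)/def2-SVP in the gas phase. The def2-SVP basis is too small for the bonds of oxidised sulfur. On the same geometries the more reliable ωB97M-V/def2-TZVP gives this step a reaction energy of +1.8 kcal/mol.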